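In `[CH:3]#[C:4][C:8]1=CCO[CH2:6]1` a terminal ethynyl group, C4 and C3 with H3 at its end, sits on C8, one of the two alkene carbons of a five-membered ring that also holds an ether oxygen. The other ring neighbour of C8 is the methylene carbon C6, which is bonded to that oxygen. The product `C1=C=CCOCC=1` is a seven-membered ring, still with the oxygen in it, and its labelled form `C1=[C:8]=[C:4]=[CH:3][CH2:6]OC1` tells where the two additional ring atoms come from: C4 and C3 have been taken into the ring. For this, C8-C6 breaks and C3-C6 forms, so that the methylene carbon moves from the ring end of the ethynyl group to its outer end. In the drawn structures C4-C8 rises to a double bond and C3-C4, a triple bond in the reactant, becomes a double bond. C8 thereby ends up with a double bond on either side, and so does C4, while H3 stays on C3. At the saddle point the four atoms C8, C4, C3 and C6 form a ring, and the bond from C3 to H3 lies outside it.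

The saddle point and the minima on both sides were optimised at B3LYP-D3(BJ)/def2-SVP, and every other level named below is a single point on those structures. How high is the barrier for moving C6 across the ethynyl group? What do the other levels make of it? What does the dispersion term contribute? As a convention, unless something else is named, an energy here is an electronic energy at B3LYP-D3(BJ)/def2-SVP in the gas phase, and a barrier is counted from the minimum at the reactant end of the path.

According to the calculation, the barrier in electronic energy above the minimum at the reactant end of the path in the gas phase, always with the saddle point and the minima on both sides as optimised at B3LYP-D3(BJ)/def2-SVP, comes to 98.0 kcal/mol at B3LYP-D3(BJ)/def2-SVP, 99.3 kcal/mol at B3LYP/def2-SVP and 98.8 kcal/mol at M06-2X/def2-TZVP.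

The reaction energies are a separate matter. The geometry's own level yields a 34.3 kcal/mol reaction energy in electronic energy between the minima at the two ends of the path at B3LYP-D3(BJ)/def2-SVP in the gas phase. Next comes a 35.6 kcal/mol reaction energy in electronic energy between the minima at the two ends of the path at B3LYP/def2-SVP//B3LYP-D3(BJ)/def2-SVP in the gas phase. The third value is a 38.7 kcal/mol reaction energy in electronic energy between the minima at the two ends of the path at M06-2X/def2-TZVP//B3LYP-D3(BJ)/def2-SVP in the gas phase.

Now the shifts in the barrier. For the dispersion term, at B3LYP-D3(BJ)/def2-SVP, in electronic energy, the D3(BJ) dispersion term lowers the barrier, counted from the minimum at the reactant end of the path, by 1.3 kcal/mol. As for the remaining level, going from B3LYP-D3(BJ)/def2-SVP to M06-2X/def2-TZVP//B3LYP-D3(BJ)/def2-SVP, in electronic energy in the gas phase, moves the barrier, counted from the minimum at the reactant end of the path, by 0.7 kcal/mol, which counts as about the same.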